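Which groups sit on and next to the reacting atoms of `COC[N+:6]([CH-:2][CH:9]=[CH2:5])=[CH2:8]>>COC[N:6]1[CH:2]=[CH:9][CH2:5][CH2:8]1`? As drawn, from left to right, this step is a 1,5-electrocyclisation of a C-vinyl azomethine ylide.

The reactant is built around N6, which carries a formal positive charge and three groups: a methoxymethyl group, the methylene end C8 through a double bond, and C2 through a single bond. C2 bears one hydrogen and the formal negative charge, and its other neighbour is C9. C9 bears one hydrogen and is double-bonded to C5, a second methylene end. The atoms C8, N6, C2, C9 and C5 form an open chain of five, with a methylene carbon at each terminus.

Does any reacting carbon bear a group other than hydrogen? None does. C8, C2, C9 and C5 carry hydrogens alone beyond their bonds within the chain. The one substituent is the methoxymethyl group on N6, whose oxygen stands two bonds from that nitrogen.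

Which bonds change? The two methylene ends join, and C8-C5 forms. Three further bonds change their order. C2-C9 rises to a double bond. N6-C8 drops to a single bond. C9-C5 drops to a single bond.

What is new in the product? The structure `COC[N:6]1[CH:2]=[CH:9][CH2:5][CH2:8]1` holds a five-membered ring with one nitrogen in it, and both formal charges are gone. C2 and C9 are now the alkene carbons of that ring, and C5 and C8 are its two adjacent methylene carbons. N6 is a neutral amine nitrogen that bears the methoxymethyl group.

The geometries come from B3LYP-D3(BJ)/def2-SVP; the barriers, electronic energies in the gas phase, count from the reactant at its lowest located minimum. This step's barrier reads 10.7 kcal/mol at B3LYP-D3(BJ)/def2-SVP and 9.3 kcal/mol at ωB97M-V/def2-TZVP, a move by -1.4 kcal/mol. Over 93 steps of the class, computed alike, that change has a median of -1.6 kcal/mol; its middle eight tenths run from -1.9 kcal/mol to -0.6 kcal/mol: this step lies inside that span. In eight of ten or more of these steps the class's median, added to the barrier at B3LYP-D3(BJ)/def2-SVP, gave the barrier at ωB97M-V/def2-TZVP to within 1.0 kcal/mol: on a next step of the class computed alike allow for that much. On this step itself 10.7 kcal/mol with the median added gives 9.1 kcal/mol, 0.2 kcal/mol from the 9.3 kcal/mol at ωB97M-V/def2-TZVP: within that allowance; with nothing added the two barriers lie 1.4 kcal/mol apart; this step is one of the 93 steps counted.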